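Which bonds change, and what stands on each side, in the step `O=[C:3]1[C@@H:1]2[CH:7]=[CH:4][C@:9](c3ccccc3)([O:10]1)[CH:11]=[C:5]2Cl>>O=[C:3]=[O:10].Cl[c:5]1[cH:1][cH:7][cH:4][c:9](-c2ccccc2)[cH:11]1`? The bonds to break are C1-C3 and C9-O10. As drawn, from left to right, this step is a retro-Diels-Alder loss of carbon dioxide from the bicyclic adduct of a 2-pyrone and an alkyne.

The reactant is a bicyclic lactone: a six-membered carbocycle spanned by a two-atom lactone bridge. The carbocycle runs C1, C7, C4, C9, C11, C5 and holds two double bonds, C7-C4 and C5-C11. The bridge consists of the carbonyl carbon C3 and the ring oxygen O10, with C3 attached to C1 and O10 attached to C9. C1 carries a hydrogen and C9 a phenyl group; these two bridgehead carbons are the stereocentres of the reactant. C5 carries the chlorine, and C7, C4 and C11 carry one hydrogen each.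

The product side holds two separate molecules. One is carbon dioxide, built from C3, its carbonyl oxygen and O10. The other is a chlorobiphenyl, whose chlorine-bearing benzene ring is the former carbocycle. The drawing joins no pair of atoms that was unbonded in the reactant. O10-C3 rises to a double bond. C1-C7, C1-C5, C4-C9 and C9-C11, all single in the reactant, gain double-bond character as bonds of the benzene ring. C7-C4 and C5-C11 change from localised double bonds to bonds of that same ring.

All energies are electronic energies in the gas phase; each reaction energy is taken between the separate, relaxed molecules of the two sides; the two levels differ in how the energy is computed, not in the structures: the geometries are those of B3LYP-D3(BJ)/def2-SVP. This step's reaction energy is -57.3 kcal/mol at B3LYP/def2-SVP and -51.0 kcal/mol at B3LYP-D3(BJ)/def2-SVP; that is a shift of +6.3 kcal/mol. Over 367 counted steps of this class, the shift has its median at +5.7 kcal/mol; +5.4 kcal/mol to +6.4 kcal/mol holds eight of ten; among those counted, this step lies inside that span. On a further step of the class, its reaction energy at B3LYP/def2-SVP plus 5.7 kcal/mol stands for the one at B3LYP-D3(BJ)/def2-SVP, give or take 0.7 kcal/mol, as far as that span reaches from the median; the margin is on the shift between the two levels alone, not on how accurate either level is. Worked on this step, -57.3 kcal/mol plus 5.7 kcal/mol makes -51.6 kcal/mol, where B3LYP-D3(BJ)/def2-SVP gives -51.0 kcal/mol, a gap of 0.6 kcal/mol, inside the margin.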